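The forecaster thought at once of a ring falling apart in a single motion. The starting material `O=c1[nH]nco1` is a five-membered ring. In the labelled drawing `O=[c:2]1[o:5][cH:1]n[nH:7]1` the carbonyl carbon C2 sits between the ring oxygen O5 and the nitrogen N7, which carries a hydrogen; C1 is the ring carbon that carries a hydrogen, bonded to O5 on one side and to the second nitrogen on the other. On the product side stand `O=[C:2]=[O:5]` and the three-membered ring `[CH:1]1=N[NH:7]1`. To get there, C1-O5 breaks, N7-C2 breaks, and N7-C1 forms as a new bond that closes the small ring.

The forecaster reasoned that the barrier should be very high. It reasoned that the starting ring is a stabilised, delocalised system and that cutting N7-C2 would destroy this stabilisation. The small ring on the product side was expected to be a poor place to end up, and the forecaster judged that the release of the carbon dioxide fragment would pay back too little to help. The forecaster also pictured an awkward motion, in which N7 would have to swing toward C1 while the departing fragment turns away, and it thought that good overlap could not be kept for all three changing bonds during this motion.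

From the costly products the forecaster inferred that the transition state should look like them. It expected N7-C1 to be mostly made there, at a distance proper to a mostly formed bond between two first-row atoms. It expected N7-C2 to be nearly gone and stretched accordingly.

Now to the optimised saddle point, where the reacting atoms form a ring of four atoms. It is characterised by a single imaginary frequency of 756i cm-1. Start with the new bond across the ring. The structure has an N7-C1 distance of 1.70 Å at the transition state, on the way to an N7-C1 distance of 1.41 Å at the product end of the path. The blind forecast of 1.75 Å for N7-C1 at the transition state was 0.05 Å too long, which counts as a hit.

Next comes the bond from nitrogen to the carbonyl carbon. It starts from an N7-C2 distance of 1.37 Å at the reactant end of the path, and the saddle point shows an N7-C2 distance of 1.44 Å at the transition state. On this bond, the forecast of 2.05 Å for N7-C2 was 0.61 Å too long.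

The third bond is the one from C1 to the ring oxygen. Here the calculation finds a C1-O5 distance of 1.35 Å at the reactant end of the path and a C1-O5 distance of 1.56 Å at the transition state.

Lengths are one way of asking how much has happened; bond orders are another. A word on definitions: the charges are IAO charges and the bond orders are of Wiberg's kind, in the IAO basis, at B3LYP-D3(BJ)/def2-SVP. Bond by bond, N7-C1 has covered 49% of the way to its product bond order at the transition state, and C1-O5 has covered 37% of the way to its product bond order. For the carbamate-type link, N7-C2 has covered 19% of the way to its product bond order. The motion over the top tells which bond is being worked on there: of the stretching of the three forming and breaking bonds in the imaginary mode, N7-C1 makes up 85%. As for the sequence, along the path N7-C1 changes before N7-C2, and the path has a single stage. Over all three bonds, on average the three forming and breaking bonds stand at 35% of their change in bond order at the transition state. Where the saddle point lies on the path is then the question: the blind forecast that the transition state would be late does not hold: the transition state is early.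

What remains is the energy. The convention is this: unless something else is named, an energy here is an electronic energy at ωB97M-V/def2-TZVP on geometries from B3LYP-D3(BJ)/def2-SVP in the gas phase, and a barrier is counted from the minimum at the reactant end of the path. Between the two ends, the computed path has a 47.8 kcal/mol reaction energy in electronic energy between the minima at the two ends of the path at ωB97M-V/def2-TZVP//B3LYP-D3(BJ)/def2-SVP in the gas phase. The climb to the saddle point comes out as an 87.5 kcal/mol barrier in electronic energy above the minimum at the reactant end of the path at ωB97M-V/def2-TZVP//B3LYP-D3(BJ)/def2-SVP in the gas phase. The blind forecast of 72.0 kcal/mol for the barrier in electronic energy above the minimum at the reactant end of the path at ωB97M-V/def2-TZVP//B3LYP-D3(BJ)/def2-SVP in the gas phase was 15.5 kcal/mol too low.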